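`CCC[C:5]#[N+:3][S-:4].Fc1cc(F)cc([C:1]#[N:8])c1`

Bonds to make: C5-N8 and S4-C1, in the step `CCC[C:5]#[N+:3][S-:4].Fc1cc(F)cc([C:1]#[N:8])c1>>CCC[c:5]1[n:3][s:4][c:1](-c2cc(F)cc(F)c2)[n:8]1`. As drawn, from left to right, this step is a 1,3-dipolar cycloaddition of a nitrile sulfide to a cyano group.

Reading the left side: `CCC[C:5]#[N+:3][S-:4]` carries a propyl chain on C5, C5 is triple-bonded to N3, and N3 holds S4, with a formal plus on N3 and a formal minus on S4. The partner `[N:8]#[C:1]c1cc(F)cc(F)c1` has C1 triple-bonded to N8, and C1 carries a phenyl ring with fluorine at both meta positions. On the right, `CCC[c:5]1[n:3][s:4][c:1](-c2cc(F)cc(F)c2)[n:8]1` is a five-membered ring running C5, N3, S4, C1, N8, with the propyl chain still on C5 and the difluorophenyl ring still on C1. The formal charges are gone. C5-N3 and N8-C1, triple as drawn on the left, are ring bonds on the right.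

The saddle point and the minima on both sides were optimised at B3LYP-D3(BJ)/def2-SVP, and each other level below is a single point on those geometries. Three things stay open. How high is the barrier at the geometry's own level? What do the two single-point levels give for this saddle point? And how far does each of them stand from the geometry's own number?

Here the level is B3LYP-D3(BJ)/def2-SVP in the gas phase, energies are told in electronic energy and a barrier is measured from the separated molecules, save where something else is named. Geometry's own level first: the step needs a 2.5 kcal/mol barrier in electronic energy above the separated molecules at B3LYP-D3(BJ)/def2-SVP in the gas phase. A single point with the next level gives a 6.5 kcal/mol barrier in electronic energy above the separated molecules at ωB97X-D/def2-SVP//B3LYP-D3(BJ)/def2-SVP in the gas phase. The remaining level, on those geometries again, gives a 6.5 kcal/mol barrier in electronic energy above the separated molecules at ωB97M-V/def2-TZVP//B3LYP-D3(BJ)/def2-SVP in the gas phase.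

Now the reaction energies, taken in the same order. The geometry's own level brings a -54.8 kcal/mol reaction energy in electronic energy between the separate, relaxed molecules of the two sides at B3LYP-D3(BJ)/def2-SVP in the gas phase. The next level gives a -59.3 kcal/mol reaction energy in electronic energy between the separate, relaxed molecules of the two sides at ωB97X-D/def2-SVP//B3LYP-D3(BJ)/def2-SVP in the gas phase. The remaining level gives a -58.4 kcal/mol reaction energy in electronic energy between the separate, relaxed molecules of the two sides at ωB97M-V/def2-TZVP//B3LYP-D3(BJ)/def2-SVP in the gas phase.

Now the shifts against the geometry's own level, in the same order of levels. Taking the first single point, from B3LYP-D3(BJ)/def2-SVP to ωB97X-D/def2-SVP//B3LYP-D3(BJ)/def2-SVP the barrier, counted from the separated molecules, rises by 4.0 kcal/mol; both barriers are in electronic energy in the gas phase. Taking the second, from B3LYP-D3(BJ)/def2-SVP to ωB97M-V/def2-TZVP//B3LYP-D3(BJ)/def2-SVP the barrier, counted from the separated molecules, rises by 4.0 kcal/mol; both barriers are in electronic energy in the gas phase.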